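`C/C=[C:6](/N)[C:8](C)(O)[C-:1]=[NH2+:5]`

Which bonds have to be made and broken here: C1-C6, C8-C6, or both? Put the reaction in front of you: `C/C=[C:6](/N)[C:8](C)(O)[C-:1]=[NH2+:5]>>C/C=[C:6](N)\[C:1]([NH2:5])=[C:8](/C)O`. In this step a carbon-carbon bond forms, a carbon-carbon bond breaks, a carbon-carbon single bond becomes a double bond and a carbon-nitrogen double bond becomes a single bond; the steps of its class, steps that start from one molecule, taken from a public data set and computed anew, all share this pattern of bonds between the same elements. The class takes in which changing bonds share an atom and leaves out all else in a structure; in size the members go up to 9 non-hydrogen atoms.

Now attach those changes to the atoms. What do you see in the reactant? It is an open chain, neutral overall, with formal charges on two neighbouring atoms: C1 carries the minus charge and N5 the plus charge. C1 has no hydrogen. Its only neighbours are C8, through a single bond, and N5, through a double bond, and N5 bears two hydrogens. What sits on C8? You find four different neighbours there: C1, C6, a methyl group and a hydroxyl group. And on C6? It bears an amino group and a double bond to a carbon with a methyl group and a hydrogen, and its single bond leads to C8.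

C8-C6 breaks and C1-C6 forms in the same step, which attaches C6 to C1 in place of C8. C1-N5 drops to a single bond, and C1-C8 rises to a double bond. At the saddle point C1, C6 and C8 form a three-membered ring, and N5 lies outside it. What is new in the product? It carries no formal charge, and C1 now bears C6, the amino group of N5 and the double bond to C8.

One level throughout, B3LYP-D3(BJ)/def2-SVP, geometries and harmonic frequencies included; 298.15 K, an ideal gas at 1 atm; in this class one molecule passes through the saddle point; each barrier is taken from the minimum at the reactant end of the path. A Gibbs free energy of activation adds to the electronic barrier the changes in zero-point energy, thermal enthalpy and, times minus the temperature, entropy. This step's barrier: 26.8 kcal/mol in electronic energy, 25.1 kcal/mol in free energy; the correction is -1.7 kcal/mol. Among 114 steps of this class the correction runs from -2.2 kcal/mol to -0.5 kcal/mol in four cases of five, with -1.3 kcal/mol as its median; the step told here lies inside that range. To estimate a further step of this class, take 1.3 kcal/mol off its electronic barrier and expect to be within 0.9 kcal/mol, as for at least four in five counted steps. 26.8 kcal/mol less 1.3 kcal/mol leaves 25.5 kcal/mol; computed: 25.1 kcal/mol; the gap, 0.4 kcal/mol, lies inside the margin.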